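`[CoH:4]<-1(<-[C-]#[O+])(<-[C-]#[O+])(<-[CH2:1]=[CH:3]1Cc1c(OC(c2ccccc2)=O)ccc2c1oc(cc2)=O)<-[P:5](c1ccccc1)(C)C`

The organic partner is a coumarin with a benzoate ester on its benzene ring and an allyl group on the neighbouring ring carbon, and the terminal alkene C1-C3 of that allyl group sits side-on on Co4, the cobalt that also carries the hydride H4: `[CoH:4]<-1(<-[C-]#[O+])(<-[C-]#[O+])(<-[CH2:1]=[CH:3]1Cc1c(OC(c2ccccc2)=O)ccc2c1oc(cc2)=O)<-[P:5](c1ccccc1)(C)C>>[Co:4]([C@H:3]([CH3:1])Cc1c(ccc2ccc(=O)oc21)OC(=O)c1ccccc1)(<-[C-]#[O+])(<-[C-]#[O+])<-[P:5](C)(C)c1ccccc1`. What happens here is a hydride shift from cobalt to the end carbon of a bound alkene. The ligands of Co4 at the start include dimethylphenylphosphine and two carbon monoxide ligands. In the end structure C3 is bonded to Co4 as a secondary alkyl carbon, C1 has become a methyl group, and the phosphine and both carbonyl ligands remain on the metal. The energies and geometries were taken from OrbMol v2, a neural network potential; OrbMol v2 aims to copy ωB97M-V/def2-TZVPD, and a small network taught at this level on similar steps corrected energies and geometries alike. C1-H4 forms, and Co4-H4 and Co4-C1 pass into an agostic contact. At the start the alkene lies across the line from Co4 to H4, so its turn is part of the climb. On Co4, P5 starts opposite H4, and at the end it stands beside H4.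

The forecaster was given the structures, the type of step, the method and a remark on the start, but no number. The forecaster judged the metal electronically saturated at the start and reasoned that insertion left an unsaturated alkyl, probably rescued by a weak agostic contact from the new methyl group or by a loose contact with the nearby benzoate oxygen. It reasoned that the alkene had to turn and the other ligands had to shift before H4 could reach C1, a cost to the barrier, although it took the hydride to bend easily and the carbonyl ligands to stay flexible. It expected the phosphine, a good donor, to enrich the hydride, and the carbonyl ligands to keep the metal's hold on the alkene moderate. It judged that the bulky substituent on C3 weakened the alkene's hold somewhat but also crowded the secondary alkyl that formed. It weighed the metal-hydrogen bond and the alkene pi bond and hold against a carbon-hydrogen bond and a metal-alkyl bond, at the cost of an open site, and, finding a secondary alkyl bond fairly weak, expected the step to run only slightly downhill, with agostic or oxygen contacts supplying the margin. It pictured the saddle point as a late hydrogen transfer to cobalt (wording that fits only the reverse step, since here the hydrogen moves from cobalt to carbon), with the hydrogen shared in a tight cyclic arrangement, the metal-hydrogen bond stretched only a little and the new carbon-hydrogen bond still long.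

Counting starts at the first minimum, in gas-phase electronic energy. The path takes a climb of 8.2 kcal/mol to the saddle point. The barrier is that of a single initial conformer. The step ends 1.3 kcal/mol above its start, which leaves an activation barrier of 6.9 kcal/mol for the way back. For the barrier the forecast stood at 12.0 kcal/mol, 3.8 kcal/mol too high. The forecast of -3.0 kcal/mol for end minus start ended up 4.3 kcal/mol too low. Zero-point energy is left out of the electronic energies, while a hydrogen moves in this step. All three points were computed with paired spins, as a singlet.

Among the bonds at the moving hydrogen, the new one comes first. C1-H4 is 1.63 Å at the transition state and 1.16 Å at the end. For C1-H4 in the transition structure the guess, 1.63 Å, equals what was computed. Co4-H4 stands at 1.49 Å at the transition state, against 1.46 Å at the start and 1.75 Å at the end. The guess of 1.53 Å for Co4-H4 at the saddle point came out 0.04 Å too long. At the transition state the angle Co4-H4-C1 comes to 85°. The contacts of the former alkene follow. Co4-C1 is 2.05 Å at the start, 2.11 Å in the transition state and 2.21 Å at the end, and Co4-C3 is 2.08 Å at the saddle point and 1.95 Å at the end. At the start C3-C1 is 1.40 Å, at the saddle point 1.40 Å, at the end 1.50 Å. At the start Co4-P5 is 2.23 Å, at the transition state 2.18 Å, at the end 2.18 Å. At the end H4 and C1 are held by Co4 in an agostic contact that is not drawn. Forms with the ligands rearranged were not computed, and no other reactive group of the molecule was examined. The calculation did not choose which carbon ends on cobalt; the drawing set it.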